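In this allyl shift, do the bond that forms and the bond that breaks change in one movement, or does the path pass through a stop between them? The step as drawn is `F[B-:4](F)([CH2:8][CH:2]=[CH2:9])[N+:7](Cc1cccc(Cl)c1)=[CH2:6]>>F[B:4](F)[N:7](Cc1cccc(Cl)c1)[CH2:6][CH2:9][CH:2]=[CH2:8]`. As drawn, from left to right, this step is a transfer of the allyl group from boron to the imine carbon within the adduct of an allylborane with an imine, over a ring of six, giving an aminoborane.

The reactant carries two formal charges. B4 is the negative centre, and it bears two fluorines and the allyl chain. N7 is the positive centre, and it bears the chlorobenzyl group and a double bond to the methylene carbon C6. Boron and nitrogen are bonded to each other. The allyl chain runs from C8, on boron, through C2 to its terminal carbon C9.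

Comparing the two sides, C9-C6 forms and C8-B4 breaks. C2-C8 rises to a double bond, C9-C2 drops to a single bond, and N7-C6 drops to a single bond. The product carries no formal charges.

Several questions are open. How long are the two reacting bonds at the saddle point, and how far has each come? Where does that point lie between reactant and product? What becomes of the charge on the carbons that join? How high is the climb, and where does the step end?

In the optimised structure the reacting atoms form a ring of six, a boat, with C9-C6 at 2.12 Å and C8-B4 at 1.89 Å at the transition state. The breaking bond starts from C8-B4 measuring 1.63 Å at the reactant end of the path, and the forming bond ends with C9-C6 measuring 1.54 Å at the product end of the path.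

For the progress of each bond, note that bond orders are Wiberg bond orders in the IAO basis and charges are IAO charges, at B3LYP-D3(BJ)/def2-SVP. C9-C6 stands at 44% of its change in bond order at the transition state, and C8-B4 stands at 37% of its change in bond order. On average the two forming and breaking bonds stand at 41% of their change in bond order, and the pair shows a synchronicity of 0.92 at the transition state. Between the two ends, the saddle point is central. The path has a single stage, and along the path C9-C6 and C8-B4 change together.

The link between boron and nitrogen, drawn single on both sides, has a B4-N7 bond order of 0.89 at the transition state, and the neighbouring ring bond has an N7-C6 bond order of 1.40.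

Does charge collect on the joining carbons? C6 carries -0.05 e on C6 at the reactant end of the path, and then -0.10 e on C6 at the transition state. C9 carries -0.33 e on C9 at the reactant end of the path, and then -0.32 e on C9 at the transition state.

The energies remain. The setting, unless another is named: electronic energy, PBE0-D3(BJ)/def2-TZVP//B3LYP-D3(BJ)/def2-SVP, the gas phase, with a barrier measured from the minimum at the reactant end of the path. The calculation puts the climb to the saddle point at a barrier of 9.6 kcal/mol above the minimum at the reactant end of the path, in electronic energy at PBE0-D3(BJ)/def2-TZVP//B3LYP-D3(BJ)/def2-SVP in the gas phase. The step closes with a reaction energy that comes to -26.9 kcal/mol between the minima at the two ends of the path, in electronic energy at PBE0-D3(BJ)/def2-TZVP//B3LYP-D3(BJ)/def2-SVP in the gas phase.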